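`CC[CH:4]=[C:8]=O.ClC=[C:1]=[O:7]`

Two bonds have to be made in this step, C4-C1 and C8-O7, and none is broken outright: C4-C8 drops to a single bond, and C1-O7 drops to a single bond. The atoms come from two ketenes. In `CC[CH:4]=[C:8]=O`, C4 bears the ethyl group and a hydrogen, and C8 is the central ketene carbon, with its own oxygen attached. In `ClC=[C:1]=[O:7]`, C1 is the central ketene carbon, O7 is its oxygen, and the carbon on the other side of C1 bears the chlorine. The new bond C4-C1 joins the ethyl-bearing carbon of one partner to the central carbon of the other, and the new bond C8-O7 joins the central carbon of the ethyl-bearing partner to the oxygen of the chlorine-bearing one. The product `CC[C@H:4]1[C:8](=O)[O:7]/[C:1]1=C/Cl` has a four-membered ring. That ring consists of C4, C8, O7 and C1; C8 keeps its carbonyl oxygen, and C1 is joined by an exocyclic double bond to the chlorine-bearing carbon. As drawn, from left to right, this step is a [2+2] cycloaddition of two ketenes to a 4-alkylidene beta-lactone (the diketene type).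

How high is the barrier of this step, and what does the number depend on? What happens to it when the structures stay as they are and only the method of evaluating their energies is exchanged? What happens when a continuum solvent is placed around them? Barriers are counted from the separated molecules; unless something else is named they are given in electronic energy, in the gas phase, at ωB97M-V/def2-TZVP//B3LYP-D3(BJ)/def2-SVP. For the saddle point between the two ketenes and the ring, the calculation gives a barrier in electronic energy above the separated molecules at ωB97M-V/def2-TZVP//B3LYP-D3(BJ)/def2-SVP in the gas phase that comes to 13.7 kcal/mol.

Now the method of evaluation is varied. Across the five levels at hand, the barrier in electronic energy above the separated molecules in the gas phase, always with the saddle point and the minima on both sides as optimised at B3LYP-D3(BJ)/def2-SVP, comes to 11.9 kcal/mol at B3LYP-D3(BJ)/def2-SVP, 12.4 kcal/mol at M06-2X/6-31G(d), 8.7 kcal/mol at PBE0-D3(BJ)/def2-SVP, 13.3 kcal/mol at ωB97X-D/def2-SVP and 13.7 kcal/mol at ωB97M-V/def2-TZVP. The level that supplied the geometries serves as the reference for three direct comparisons. In the computed energies, set against B3LYP-D3(BJ)/def2-SVP, M06-2X/6-31G(d)//B3LYP-D3(BJ)/def2-SVP moves the barrier, counted from the separated molecules, by 0.5 kcal/mol, which counts as about the same, both in electronic energy in the gas phase. A second functional enters the comparison: set against B3LYP-D3(BJ)/def2-SVP, PBE0-D3(BJ)/def2-SVP//B3LYP-D3(BJ)/def2-SVP lowers the barrier, counted from the separated molecules, by 3.2 kcal/mol, both in electronic energy in the gas phase. The third comparison completes the set: set against B3LYP-D3(BJ)/def2-SVP, ωB97X-D/def2-SVP//B3LYP-D3(BJ)/def2-SVP raises the barrier, counted from the separated molecules, by 1.4 kcal/mol, both in electronic energy in the gas phase.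

Two continuum treatments of each of two solvents remain. For one solvent, going from the gas phase to a conductor-like polarizable continuum model of toluene at B3LYP-D3(BJ)/def2-SVP, in electronic energy, lowers the barrier, counted from the separated molecules, by 3.0 kcal/mol. With the second treatment of that solvent, going from the gas phase to the SMD (solvation model based on density) continuum model of toluene at B3LYP-D3(BJ)/def2-SVP, in electronic energy, lowers the barrier, counted from the separated molecules, by 2.5 kcal/mol. The other solvent receives both treatments as well: going from the gas phase to a conductor-like polarizable continuum model of acetonitrile at B3LYP-D3(BJ)/def2-SVP, in electronic energy, lowers the barrier, counted from the separated molecules, by 5.7 kcal/mol. Finally, going from the gas phase to the SMD (solvation model based on density) continuum model of acetonitrile at B3LYP-D3(BJ)/def2-SVP, in electronic energy, lowers the barrier, counted from the separated molecules, by 6.0 kcal/mol.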